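`COc1ccc([C:4](=[S:1])[O:5][c:8]2ccccc2)cc1`

Bonds to account for: C8-S1 has to be made and C8-O5 has to be broken in `COc1ccc([C:4](=[S:1])[O:5][c:8]2ccccc2)cc1>>COc1ccc([C:4]([S:1][c:8]2ccccc2)=[O:5])cc1`. As drawn, from left to right, this step is a 1,3 shift of an aryl group from oxygen to sulfur in O-aryl thiono compounds.

The reactant is a neutral molecule with no formal charges. Its reacting atoms are arranged around C4, a carbon with three neighbours: S1 through a double bond, O5 through a single bond, and a carbon of a benzene ring. That ring bears a methoxy group para to C4. The methoxy oxygen is attached to the ring and is a separate atom from O5; it carries no label. S1 is terminal and has C4 as its one neighbour. O5 has two neighbours, C4 and C8, and bridges them. C8 is a ring carbon of a second benzene ring, a plain phenyl group with no substituent, and the two ring carbons next to C8 each carry a hydrogen. Outside its ring, C8 is attached to O5 alone. S1 and C8 are drawn with no bond between them. They stand at the two ends of the chain of S1, C4, O5 and C8, so the new bond joins the ends of that chain.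

In the product, C8 bears S1, and S1 now bridges C4 and C8. O5 is terminal on C4. C4-S1 drops to a single bond, and O5-C4 rises to a double bond.

Gas phase, electronic energies, barriers from the reactant at its lowest located minimum; the geometries come from B3LYP-D3(BJ)/def2-SVP. This step's barrier reads 41.5 kcal/mol at B3LYP-D3(BJ)/def2-SVP and 39.1 kcal/mol at B3LYP-D3(BJ)/def2-TZVP, a move by -2.4 kcal/mol. Computed alike, 253 steps of its class show a median move of -2.3 kcal/mol; eight of ten are found in the span from -2.5 kcal/mol to -1.9 kcal/mol: this step lies inside that span. Take the barrier at B3LYP-D3(BJ)/def2-SVP of a next step computed alike and add the median of its class; the barrier at B3LYP-D3(BJ)/def2-TZVP should lie within 0.4 kcal/mol of that: among the steps counted the allowance covered eight of ten or more. Before anything is added, this step's two barriers stand 2.4 kcal/mol apart; after the median is added the sum, 39.2 kcal/mol, stands 0.1 kcal/mol away, within the allowance. The 253 steps counted include this step.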